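Which groups sit at the reacting atoms? The reaction as drawn is `C[N+:8](C)([C@@H:2](CCC1CC1)[CH3:4])[O-:9]>>C1CC1CC[CH:2]=[CH2:4].C[N:8](C)[OH:9]`. N8 carries a formal positive charge and bears two methyl groups, C2 and O9, and O9 carries the formal negative charge. Besides N8, C2 bears one hydrogen, the methyl carbon C4 and a chain of two methylene groups. That chain ends in a cyclopropyl group. H4 is one of the three hydrogens on C4.

As drawn, from left to right, this step is a Cope elimination.

Which bonds change? H4 passes from C4 to O9: H4-C4 breaks and H4-O9 forms. C2-N8 breaks as well, which parts the molecule in two, and C4-C2 rises to a double bond.

What is new in the products? In `[CH2:4]=[CH:2]CCC1CC1`, C2 bears one hydrogen and the chain, C4 bears two hydrogens, and the new double bond joins these two carbons. In `C[N:8](C)[OH:9]`, N8 and O9 carry no formal charge, and O9 is now a hydroxyl oxygen bearing the former H4.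

Both barriers count from the reactant at its lowest located minimum, at B3LYP-D3(BJ)/def2-SVP in the gas phase, with geometries and harmonic frequencies of that level; in this class one molecule passes through the saddle point.

Vibrations keep half a quantum each even at absolute zero: the zero-point energy; its change on the way to the saddle point goes into the barrier.

This step shows 17.8 kcal/mol as electronic barrier and 13.6 kcal/mol with zero-point energy, hence a correction of -4.2 kcal/mol.

Four in five of 86 counted steps of the class show a correction from -4.8 kcal/mol to -3.6 kcal/mol, median -4.3 kcal/mol; this step's correction lies inside that range.

Take 4.3 kcal/mol off a further step's electronic barrier to estimate its barrier with zero-point energy; of the class's counted steps at least four in five lay within the margin, 0.7 kcal/mol.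

Here: 17.8 kcal/mol less 4.3 kcal/mol leaves 13.5 kcal/mol, against 13.6 kcal/mol computed: 0.1 kcal/mol apart, inside the margin. On the same geometries the more reliable ωB97M-V/def2-TZVP gives this step an electronic barrier of 27.0 kcal/mol.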